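Looking at `C1CC1[N+:2](=[CH2:1])[O-:3].O=[N+]([O-])[C:6]1=[CH:9]CCC1>>O=[N+]([O-])[C@@:6]12CCC[C@@H:9]1[CH2:1][N:2](C1CC1)[O:3]2`, the forecaster mistook C1, the bare methylene end of the nitrone, for the nucleophilic end, which in a nitrone is the oxygen. As drawn, from left to right, this step is a 1,3-dipolar cycloaddition of a nitrone to an alkene. The group on the reacting carbon of the ring sits under the dipole's middle atom, and the ring that holds the reacting double bond points away from that atom. Let us name the molecules for the board: partner A is `[CH2:1]=[N+:2]([O-:3])C1CC1`, which bears C1, N2 and O3, and partner B is `O=[N+]([O-])[C:6]1=[CH:9]CCC1`, which bears C6 and C9.

We read the drawing slowly, atom by atom. C6 bears the nitro group and sits with C9 in a ring of five atoms. The cyclopropyl group stands on N2 on both sides of the arrow. Two bonds form, C1-C9 and O3-C6, and C1-N2 and C9-C6 each drop to a single bond. In the product a new ring of five atoms holds C1, N2, O3, C6 and C9, and C6 carries the nitro group and the ring oxygen.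

Let us stay with the forecaster's line of thought for a while. The forecaster reasoned that C9 should be electron-poor by conjugation with the nitro group. It expected C1-C9 to be the shorter of the two new bonds at the transition state, since, on its mistaken view of C1, the main interaction between nucleophile and electrophile should lie there. O3-C6 should stay noticeably longer, given the electronic push and the quaternary centre that C6 would become. The forecaster expected the nitro group and the unsubstituted nitrone carbon to lower the cost of the climb, and it expected the trisubstituted alkene and the new quaternary carbon to add some of that cost back. The forecaster concluded that a transition state with one long bond and one partly formed bond should be early.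

Now we put the calculation on the board, and we begin with the geometry. The saddle point has a single imaginary frequency of 378i cm-1, and the path runs in one stage. At that structure the reacting atoms form a ring of five atoms. Take the carbon-carbon contact to start with. The optimised structure has C1-C9 at 2.07 Å at the transition state. The forecast of 2.15 Å for C1-C9 was 0.08 Å too long, which counts as a hit. We move across the ring to the oxygen side, where the saddle point has O3-C6 at 2.23 Å. The forecast of 2.45 Å for O3-C6 was 0.22 Å too long. For scale, we can write beside these C1-C9 at 1.55 Å at the product end of the path and O3-C6 at 1.39 Å.

How high is the climb to that structure? Before we write any energy on the board, unless the sentence names something else, read every energy as electronic energy at ωB97M-V/def2-TZVP on geometries from B3LYP-D3(BJ)/def2-SVP in the gas phase and every barrier as measured from the separated molecules. The calculation gives a barrier of 8.9 kcal/mol at ωB97M-V/def2-TZVP//B3LYP-D3(BJ)/def2-SVP in the gas phase, in electronic energy, above the separated molecules. The blind forecast of 13.0 kcal/mol for the barrier in electronic energy above the separated molecules at ωB97M-V/def2-TZVP//B3LYP-D3(BJ)/def2-SVP in the gas phase was 4.1 kcal/mol too high. Beyond the saddle point lies the product, with a reaction energy of -41.8 kcal/mol at ωB97M-V/def2-TZVP//B3LYP-D3(BJ)/def2-SVP in the gas phase, in electronic energy, between the separate, relaxed molecules of the two sides.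

Next we look at the electrons, and we need one convention for that: charges are IAO charges and bond orders are Wiberg bond orders in the IAO basis, at B3LYP-D3(BJ)/def2-SVP. Between the frontier orbitals of the two molecules, the gap from the HOMO of partner A to the LUMO of partner B at B3LYP-D3(BJ)/def2-SVP, 3.7 eV, is smaller than the gap from the HOMO of partner B to the LUMO of partner A at B3LYP-D3(BJ)/def2-SVP, 6.9 eV. Does charge move from one molecule to the other on the way to the saddle point? Partner A has given up 0.11 e of charge at the transition state, and partner B has taken up 0.11 e of charge at the transition state.

That leaves the question of how far the bonds have come at the top of the climb. On the new bonds we read a C1-C9 bond order of 0.45 at the transition state and an O3-C6 bond order of 0.25. On the remaining bonds of the ring the same structure has a C1-N2 bond order of 1.32, a C9-C6 bond order of 1.40 and an N2-O3 bond order of 1.28. As a share of the whole change, C1-C9 stands at 46% of its change in bond order, and O3-C6 stands at 24% of its change in bond order. On average the two forming bonds stand at 35% of their change in bond order. The blind forecast that the transition state would be early holds: the transition state is early.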